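This case is best read outward from the drawn structures. The reaction is `FC(F)[C:4]#[N+:2][S-:7].COC(=O)O[CH:5]=[C:6](C)C>>COC(=O)O[C@@H:5]1[C:4](C(F)F)=[N:2][S:7][C:6]1(C)C`. As drawn, from left to right, this step is a 1,3-dipolar cycloaddition of a nitrile sulfide to an alkene.

In the first reactant, C4, N2 and S7 form a chain of three atoms. C4 carries a difluoromethyl group and is triple-bonded to N2, which bears a formal positive charge, while S7 stands at the end of the chain with a formal negative charge. In the second reactant, C5 and C6 are joined by a double bond. C5 carries one hydrogen and the oxygen of a methyl carbonate group; C6 carries two methyl groups and no hydrogen. The two ends of this double bond are therefore substituted differently, and the drawing fixes which end meets which: C4 is bonded to C5 on the right of the arrow, and S7 to C6.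

The product holds a five-membered ring of three carbons, one nitrogen and one sulfur. The difluoromethyl group stays on C4, the methyl carbonate group on C5 and both methyl groups on C6. Two bonds form, C4-C5 and S7-C6. C5-C6 drops to a single bond, and C4-N2, drawn triple on the left, is drawn double on the right.

Two things stay open in the drawing: where the highest point of the path lies, and how high it stands. For the numbers, what follows is electronic energy at B3LYP-D3(BJ)/def2-SVP in the gas phase wherever nothing else is named, with each barrier counted from the complex of the two partners. The bond orders are of Wiberg's kind, in the IAO basis.

Where does the transition state lie? The transition state comes at 30% of the stretch of the path in which the bonds change. Judged by how far the bond changes have come, the transition state is early.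

What stands at C4-C5 and S7-C6 at that point? 30% into the stretch of the path in which the bonds change, the electronic energy at B3LYP-D3(BJ)/def2-SVP in the gas phase stands at 14.8 kcal/mol above the complex of the two partners; C4-C5 is 2.21 Å long (bond order 0.30), S7-C6 is 2.83 Å long (0.23).

How high is the barrier? The calculation arrives at a barrier of 14.8 kcal/mol in electronic energy above the complex of the two partners at B3LYP-D3(BJ)/def2-SVP in the gas phase. Beside it stands a barrier of 17.6 kcal/mol in electronic energy above the complex of the two partners at ωB97M-V/def2-TZVP//B3LYP-D3(BJ)/def2-SVP in the gas phase. The path has a single stage.

How do C4-C5 and S7-C6 stand at the last point of the stretch taken up here? 96% into the stretch of the path in which the bonds change, the electronic energy at B3LYP-D3(BJ)/def2-SVP in the gas phase stands at 24.0 kcal/mol below the complex of the two partners; C4-C5 is 1.56 Å long (bond order 0.95), S7-C6 is 2.18 Å long (0.82). At 96% of that stretch the path is not yet at its end: the energy there lies 11.4 kcal/mol above the minimum at the product end of the path. The calculation gives a reaction energy in electronic energy between the minima at the two ends of the path at B3LYP-D3(BJ)/def2-SVP in the gas phase that comes to -35.4 kcal/mol. B3LYP-D3(BJ)/def2-SVP puts this step's reaction energy too high: on the same geometries ωB97M-V/def2-TZVP gives -46.8 kcal/mol.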